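Consider first what stands on the reacting atoms. In `C1CC1[N+:5](=[CH2:6])[O-:2]` a cyclopropyl group sits on N5, the formally positive nitrogen, which also carries the formally negative O2 and, through a double bond, the methylene carbon C6. In `COC[C:9]#[C:4]C` the triple bond joins C9 and C4; C9 bears a methoxymethyl group and C4 a methyl group. C6 carries two hydrogens, and O2 carries nothing beyond N5.

The reaction as drawn is `C1CC1[N+:5](=[CH2:6])[O-:2].COC[C:9]#[C:4]C>>COC[C:9]1=[C:4](C)[CH2:6][N:5](C2CC2)[O:2]1`. As drawn, from left to right, this step is a 1,3-dipolar cycloaddition of a nitrone to an alkyne.

Read side against side, C6-C4 and O2-C9 are the two new bonds. N5 stands between C6 and O2 in the nitrone, and these two outer atoms are the ones that take up the new bonds. C6-N5 drops to a single bond, and C4-C9 is drawn triple on the left and double on the right. The drawing thus pairs the methylene end C6 with the methyl-bearing C4, and O2 with the methoxymethyl-bearing C9; this case treats that pairing alone. The substituents stay in place: the cyclopropyl group on N5, the methyl group on C4 and the methoxymethyl group on C9. The product `COCC1=C(C)CN(C2CC2)O1` holds a five-membered ring.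

What the drawing leaves open is the height of the barrier and the place of the transition state on the path, and for these the calculation is the source. The setting, unless another is named: electronic energy, B3LYP-D3(BJ)/def2-SVP, the gas phase, with a barrier measured from the complex of the two partners. Here, charges are IAO charges and bond orders are Wiberg bond orders in the IAO basis.

The atoms to look at are C6 with C4 and O2 with C9: 26% into the stretch of the path in which the bonds change, the electronic energy at B3LYP-D3(BJ)/def2-SVP in the gas phase stands at 14.2 kcal/mol above the complex of the two partners; C6-C4 is 2.36 Å long (bond order 0.18), O2-C9 is 2.30 Å long (0.15).

How high is the barrier above the complex of the two partners? The calculation finds a barrier that comes to 16.7 kcal/mol above the complex of the two partners, in electronic energy at B3LYP-D3(BJ)/def2-SVP in the gas phase. Beside it stands a barrier that comes to 19.6 kcal/mol above the complex of the two partners, in electronic energy at ωB97M-V/def2-TZVP//B3LYP-D3(BJ)/def2-SVP in the gas phase.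

Where on the path does the transition state lie? 41% of the stretch of the path in which the bonds change lies before the transition state. How far have the bond changes come there? Judged by how far the bond changes have come at the transition state, 33% on average (under 40% early, over 60% late), the transition state is early; the per cent of the stretch says where it lies on the way, which is another measure. In the calculation, the path has a single stage.

The bonds to read again are C6-C4 and O2-C9: 73% into the stretch of the path in which the bonds change, the electronic energy at B3LYP-D3(BJ)/def2-SVP in the gas phase stands at 1.2 kcal/mol below the complex of the two partners; C6-C4 is 1.66 Å long (bond order 0.86), O2-C9 is 1.85 Å long (0.67).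

From the point at 73% of that stretch the energy has 38.0 kcal/mol yet to fall to the minimum at the product end of the path. The calculation assigns the step a reaction energy of -39.2 kcal/mol between the minima at the two ends of the path, in electronic energy at B3LYP-D3(BJ)/def2-SVP in the gas phase.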